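The step is drawn as `C[C:7]#[N+:6][CH-:9][C:8](CC#N)=[CH2:4]>>C[C:7]1=[N:6][CH:9]=[C:8](CC#N)[CH2:4]1`, with a methyl group on C7 and a cyanomethyl group on C8. As drawn, from left to right, this step is a 1,5-electrocyclisation of a C-vinyl nitrile ylide. The reactant is an open chain that runs C7, N6, C9, C8, C4. At one end stands C7, which bears the methyl group and is joined to N6 by a triple bond. N6 carries the formal positive charge and bears no hydrogen. Its neighbour C9 carries the formal negative charge and one hydrogen, with single bonds to N6 and to C8. C8 bears the cyanomethyl group and is joined by a double bond to C4, the methylene at the other end of the chain. The two formal charges stand on adjacent atoms, and the carbon-carbon double bond stands directly on the negatively charged carbon. C7 and C4, the two ends, share no bond in the reactant. The cyano group lies one methylene away from C8, off the chain, and none of its bonds changes. No atom enters or leaves in this step. C7-C4 forms, a new carbon-carbon single bond between the two ends of the chain. C7-N6 drops to a double bond, C8-C4 drops to a single bond, and C9-C8 rises to a double bond. The product, `C[C:7]1=[N:6][CH:9]=[C:8](CC#N)[CH2:4]1`, is a neutral five-membered ring closed by C7-C4, with no formal charge on N6 or C9; C4 is now a ring methylene. Both barriers are electronic energies in the gas phase, counted from the reactant at its lowest located minimum, on geometries from B3LYP-D3(BJ)/def2-SVP. Between M06-2X/def2-TZVP and ωB97M-V/def2-TZVP this step's barrier moves by -3.1 kcal/mol: from 13.6 kcal/mol to 10.5 kcal/mol. Eight of ten of the 65 steps of its class computed alike show a move between -3.2 kcal/mol and -2.6 kcal/mol, with a median of -2.8 kcal/mol: this step lies inside that span. The barrier at M06-2X/def2-TZVP with the class's median added came within 0.4 kcal/mol of the barrier at ωB97M-V/def2-TZVP in eight of ten or more of these steps: allow for as much on a next step of the class. For this step the sum is 10.8 kcal/mol and the barrier at ωB97M-V/def2-TZVP 10.5 kcal/mol: 0.3 kcal/mol apart, within the allowance; without the median added the miss is 3.1 kcal/mol; this step is one of the 65 steps counted.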